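`C[C:8](C)=[O+:5][O-:6]`

What has to be made and what has to be broken at C8-O6 and C8-O5 in `C[C:8](C)=[O+:5][O-:6]>>C[C:8]1(C)[O:5][O:6]1`?

As drawn, from left to right, this step is a closure of a carbonyl oxide to a dioxirane.

What stands on the left? An open molecule in which C8 is double-bonded to O5 and O5 is single-bonded to O6. O5 bears a formal positive charge and O6 a formal negative charge.

What stands on the right? A three-membered ring of one carbon and two oxygens, with no formal charges.

Which bonds change as drawn? C8-O6 forms as a new bond. C8-O5 drops to a single bond. The drawing has no bond that breaks.

What sits at the reacting atoms? C8 bears two methyl groups, with three neighbours in the reactant and four in the product. O5 and O6 bear no further group.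

Reaction energies are differences between the reactant and the product, each at its lowest located minimum; electronic energies in the gas phase are used throughout; the two levels differ in how the energy is computed, not in the structures: the geometries are those of B3LYP-D3(BJ)/def2-SVP.

From M06-2X/def2-TZVP to ωB97M-V/def2-TZVP this step's reaction energy goes from -24.4 kcal/mol to -23.1 kcal/mol; that is a shift of +1.3 kcal/mol.

Within the class, over 32 counted steps, the shift has a median of +1.3 kcal/mol, eight of ten from +1.0 kcal/mol to +1.4 kcal/mol; this step is among those counted and lies inside that span.

For a further step in this class, the class's rule gives that step's reaction energy at ωB97M-V/def2-TZVP as the one at M06-2X/def2-TZVP plus 1.3 kcal/mol, give or take 0.3 kcal/mol (how far that span reaches from its median); such a margin covers the move from one level to the other and says nothing of the error left at the second.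

Worked on this step, -24.4 kcal/mol plus 1.3 kcal/mol makes -23.1 kcal/mol: the value at ωB97M-V/def2-TZVP, to the tenth; the rule aside, 1.3 kcal/mol separates the value at M06-2X/def2-TZVP from the value at ωB97M-V/def2-TZVP.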